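The frontier orbitals come first, and they belong to two molecules: partner A is `O=[N+]([O-])[c:3]1nc[cH:9][n:8][n:4]1`, which bears C3, N4, N8 and C9, and partner B is `[CH:5]#[C:1]C(C)(C)c1ncco1`, which bears C1 and C5. Partner A has the HOMO of partner A at -7.6 eV at B3LYP-D3(BJ)/def2-SVP and the LUMO of partner A at -3.2 eV at B3LYP-D3(BJ)/def2-SVP. Partner B has the HOMO of partner B at -6.8 eV at B3LYP-D3(BJ)/def2-SVP and the LUMO of partner B at -0.3 eV at B3LYP-D3(BJ)/def2-SVP. Which filled orbital lies closer to the other molecule's empty one? The gap from the HOMO of partner A to the LUMO of partner B at B3LYP-D3(BJ)/def2-SVP, 7.3 eV, is larger than the gap from the HOMO of partner B to the LUMO of partner A at B3LYP-D3(BJ)/def2-SVP, 3.6 eV.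

What happens between these two molecules? The reaction as drawn is `O=[N+]([O-])[c:3]1nc[cH:9][n:8][n:4]1.CC(C)(c1ncco1)[C:1]#[CH:5]>>CC(C)(c1ncco1)[c:1]1[c:3]([N+](=O)[O-])nc[cH:9][cH:5]1.[N:8]#[N:4]`.

As drawn, from left to right, this step is a Diels-Alder reaction of a triazine or pyridazine with an alkyne in which dinitrogen leaves in the same kinetic step.

From the saddle point the path followed at this level leads down to the aromatic ring and dinitrogen and passes the bicyclic adduct's geometry without stopping at a minimum.

Which bonds are involved? Two bonds form, C3-C1 and C9-C5, and two break, C3-N4 and N8-C9. N4 and N8 are neighbours in the ring of partner A, and they leave as dinitrogen. What sits on the reacting atoms? C3 carries the nitro group. C1 carries a carbon with two methyl groups and a five-membered ring of oxygen, nitrogen and carbon. C9 and C5 each carry one hydrogen.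

How long are the four bonds at the saddle point, with one new bond between the substituted ends and the other between the ends with hydrogen? The optimised structure has 2.46 Å for C3-C1 and 2.02 Å for C9-C5 and 1.36 Å for C3-N4 and 1.39 Å for N8-C9 at the transition state. The two ring bonds stand at C3-N4 at 1.32 Å at the reactant end of the path and N8-C9 at 1.33 Å.

How far has each bond come? By bond order is meant the Wiberg bond order in the IAO basis, by charge the IAO charge. Among the new bonds, C9-C5 has made 29% of its change in bond order at the transition state, and C3-C1 has made 18% of its change in bond order. Their bond orders are also on hand: the bond order of C9-C5 at the transition state, 0.42, is larger than that of C3-C1, 0.24. In the ring, C3-N4 has made 13% of its change in bond order at the transition state, and N8-C9 has made 18% of its change in bond order. Across the four, on average the four forming and breaking bonds stand at 20% of their change in bond order, and the transition state is early.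

What of the bond between the two nitrogens and the alkyne bond? The saddle point has N4-N8 with a bond order of 1.60 at the transition state and C1-C5 with a bond order of 2.44.

In what sequence do the changes run? Along the path C3-N4 lags behind C9-C5, and along the path N8-C9 lags behind C9-C5. Along the path C3-C1 changes before C3-N4. For the two ring bonds, along the path C3-N4 and N8-C9 change together. The path runs in two stages through a single transition state, with no minimum between them.

Which partner gives electrons on the way up? At the saddle point, partner B has given up 0.13 e of charge at the transition state, and partner A has taken up 0.13 e of charge at the transition state.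

How high is the saddle point? Unless something else is named, an energy here is an electronic energy at B3LYP-D3(BJ)/def2-SVP in the gas phase and a barrier is counted from the complex of the two partners. In the calculation, keeping the structures of the saddle point and of the minima on both sides as B3LYP-D3(BJ)/def2-SVP gave them, the barrier in electronic energy above the complex of the two partners in the gas phase is 26.2 kcal/mol at B3LYP-D3(BJ)/def2-SVP, 28.1 kcal/mol at B3LYP-D3(BJ)/def2-TZVP, 24.5 kcal/mol at PBE0-D3(BJ)/def2-TZVP and 29.3 kcal/mol at ωB97X-D/def2-SVP.

Does a continuum medium change this? At B3LYP-D3(BJ)/def2-SVP, in electronic energy, the SMD (solvation model based on density) continuum model of toluene in place of the gas phase raises the barrier, counted from the separated molecules, by 3.3 kcal/mol. At B3LYP-D3(BJ)/def2-SVP, in electronic energy, the SMD (solvation model based on density) continuum model of acetonitrile in place of the gas phase raises the barrier, counted from the separated molecules, by 2.2 kcal/mol.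

Where does the step end? The calculation closes the path with a reaction energy that comes to -96.8 kcal/mol in electronic energy between the minima at the two ends of the path at B3LYP-D3(BJ)/def2-SVP in the gas phase.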